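Look at the reacting atoms in `CCC(=O)[C:9]#[N+:2][S-:5].COC(=O)[C:4]#[N:7]>>CCC(=O)[c:9]1[n:2][s:5][c:4](C(=O)OC)[n:7]1`, and start with what is bonded to them. C9 carries a propanoyl group, with its ketone carbonyl carbon directly attached, and C4 carries a methyl ester group, again through its carbonyl carbon.

The step drawn here, read from left to right, is a 1,3-dipolar cycloaddition of a nitrile sulfide to a cyano group.

What are the two molecules on the left? The nitrile sulfide has C9 triply bonded to N2; you will see a formal positive charge on N2 and a formal negative charge on the terminal S5. Its partner is a cyano compound, with a triple bond between C4 and N7, and N7 stands at the end of the chain. And on the right? You find one neutral molecule, a five-membered ring made of C9, N2, S5, C4 and N7, with no formal charges and the propanoyl and methyl ester groups as its two substituents. Which bonds are new? C9-N7 forms, tying the carbon of the nitrile sulfide to the cyano nitrogen, and S5-C4 forms, tying the sulfur to the cyano carbon. Which bonds are gone? As drawn, none is lost outright. C9-N2 and N7-C4 are triple bonds on the left and ring bonds on the right.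

The geometries come from B3LYP-D3(BJ)/def2-SVP and stay the same at both levels; electronic energies in the gas phase are used throughout; a reaction energy is the difference between the separate, relaxed molecules of the two sides. For this step the calculation gives a reaction energy of -57.2 kcal/mol at B3LYP-D3(BJ)/def2-SVP and of -54.4 kcal/mol at B3LYP-D3(BJ)/def2-TZVP; that is a shift of +2.8 kcal/mol. In this class, with 68 steps counted, the median shift is +3.3 kcal/mol and eight of ten fall between +2.4 kcal/mol and +3.9 kcal/mol; this step, one of those counted, lies inside that span. Given a further step of the class, add 3.3 kcal/mol to its reaction energy at B3LYP-D3(BJ)/def2-SVP to estimate the one at B3LYP-D3(BJ)/def2-TZVP, with a margin of 0.9 kcal/mol, as far as that span reaches from the median; the margin is on the shift between the two levels alone, not on how accurate either level is. This step by the rule: -57.2 kcal/mol plus 3.3 kcal/mol comes to -53.9 kcal/mol; the calculation at B3LYP-D3(BJ)/def2-TZVP has -54.4 kcal/mol; the difference, 0.5 kcal/mol, is inside the margin; the rule aside, 2.8 kcal/mol separates the value at B3LYP-D3(BJ)/def2-SVP from the value at B3LYP-D3(BJ)/def2-TZVP. B3LYP-D3(BJ)/def2-TZVP puts this step's reaction energy too high: on the same geometries ωB97M-V/def2-TZVP gives -64.8 kcal/mol.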